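`[RhH:3]<-1(<-[P:2](C(C)C)(C(C)C)C(C)C)(<-[C-]#[O+])(<-[C-:1]#[O+])<-[CH2:4]=[CH:5]1Cn1c(=O)c2c(c(-c3cnccc3)n1)cccc2`

The organic partner is an allyl group on a ring nitrogen of a phthalazinone, a benzene ring fused to a six-membered ring that holds a carbonyl and two adjacent nitrogens, with a pyridine ring on the carbon beside the second nitrogen; its terminal alkene, C4 and C5, is held side-on by Rh3. The step is drawn here: `[RhH:3]<-1(<-[P:2](C(C)C)(C(C)C)C(C)C)(<-[C-]#[O+])(<-[C-:1]#[O+])<-[CH2:4]=[CH:5]1Cn1c(=O)c2c(c(-c3cnccc3)n1)cccc2>>[Rh:3](<-[C-:1]#[O+])(<-[C-]#[O+])(<-[P:2](C(C)C)(C(C)C)C(C)C)[C@H:5](Cn1nc(c2c(c1=O)cccc2)-c1cccnc1)[CH3:4]`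

The energies and geometries rest on OrbMol v2, a neural network potential. Arrows mark ligand atoms that lend electrons to the metal, and neighbouring carbons with arrows are held side-on as one unit. In the starting complex Rh3 bears triisopropylphosphine and two carbon monoxide ligands. The carbon monoxide through C1 is the labelled one, its partner carries no label, and H3 sits on the metal as a hydride. The pyridine nitrogen and the carbonyl oxygen stay off the metal at all three stages of the drawing.

The drawing shows an insertion of an alkene into a rhodium-hydrogen bond that gives the branched alkyl. As drawn, C4-H3 forms, and Rh3-H3 and Rh3-C4 break. C5, which bears the methylene leading to the ring nitrogen, stays on Rh3 and becomes the metal-bound carbon of the alkyl, with fixed handedness in the drawing of the end, while C4 ends as a methyl carbon.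

How does the alkene lie against the metal hydride at the start? The alkene starts turned across the bond from Rh3 to H3 and must line up on the way. How far has H3 travelled from Rh3 towards C4 at the top of the path? Rh3-H3 is 1.55 Å before the step and 1.63 Å in the transition state, and at the saddle point C4-H3 is 1.51 Å, after the step 1.09 Å. Does the metal keep both alkene carbons at that point? Rh3-C4 measures 2.26 Å at the saddle point, and at the saddle point Rh3-C5 comes to 2.21 Å. What angle does the moving hydrogen make in the ring of Rh3, C5, C4 and H3? The angle Rh3-H3-C4 measures 92° at the saddle. What becomes of the alkene bond itself? C5-C4 comes to 1.42 Å at the saddle point, against 1.39 Å before the step and 1.53 Å after the step. How do the bonds to the other ligands respond? Rh3-P2 is 2.42 Å before the step and 2.35 Å at the saddle point, and before the step Rh3-C1 is 1.93 Å, at the saddle point 1.90 Å.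

What does the path cost, and where does the end lie against the start? OrbMol v2 imitates ωB97M-V/def2-TZVPD; a small network taught at this level on like steps corrected its electronic energies. Zero-point energy is not part of the electronic energies, and a hydrogen moves in this step. Barriers start from the starting minimum, in gas-phase electronic energy. This step has a barrier of 17.2 kcal/mol. The barrier rests on a single starting conformer. The profile also gives 21.4 kcal/mol for the reverse step. The second minimum sits 4.2 kcal/mol below the first. Which ligand arrangements enter this count? Forms with the ligands rearranged were not computed.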